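At the reactant end of the path, before any bond has started to change, two separate molecules are present: the carbodiimide `C[N:2]=[C:1]=Nc1ccccc1Cl` and acetic acid, `C[C:5](=[O:9])[OH:3]`. The change as a whole is drawn as `C[N:2]=[C:1]=Nc1ccccc1Cl.C[C:5](=[O:9])[OH:3]>>C[NH:2]/[C:1](=N/c1ccccc1Cl)[O:9][C:5](C)=[O:3]`. As drawn, from left to right, this step is an addition of a carboxylic acid to a carbodiimide over a ring of six, giving the O-acylisourea.

In the carbodiimide, the central carbon C1 carries two double bonds to nitrogen and no other group. One of these nitrogens is N2, which bears a methyl group and no hydrogen. The other nitrogen carries no label and bears a benzene ring, with a chlorine atom on the ring carbon next to the point of attachment. The two nitrogens that flank C1 therefore differ as drawn: a methyl group stands on one, a chlorinated aryl group on the other. In the acid, C5 carries a methyl group, the doubly bonded oxygen O9 and the hydroxyl oxygen O3, and O3 holds the hydrogen H3.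

Two bonds form and one breaks. O3-H3 breaks and N2-H3 forms, so the hydrogen passes from the hydroxyl oxygen of the acid to the methyl-bearing nitrogen of the carbodiimide. C1-O9 forms, so it is the carbonyl oxygen of the acid that becomes attached to the central carbon. The drawn bond orders shift as well. N2-C1 drops to a single bond. O9-C5 drops to a single bond, and C5-O3 rises to a double bond. The two oxygens of the acid thus exchange their roles: O9 becomes the bridging oxygen, and O3 becomes the carbonyl oxygen.

The double bond from C1 to the aryl-bearing nitrogen stays double as drawn. In the product, C1 therefore bears three neighbours: N2, the aryl-bearing nitrogen and O9. N2 now carries the methyl group and the former H3, and the aryl group stays on its nitrogen with the chlorine in place. O9 links C1 to C5, and C5 keeps its methyl group.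

A bond's progress is the share made of its change in Wiberg bond order from end to end of the path; the energies, electronic, in the gas phase, at B3LYP-D3(BJ)/def2-SVP, count from the complex of the two partners. 14.4 kcal/mol is the barrier, -8.9 kcal/mol the reaction energy. The saddle point has N2-H3 at 1.22 Å (bond order 0.50), C1-O9 at 2.08 Å (bond order 0.24) and O3-H3 at 1.27 Å (bond order 0.37). On the mean the three forming and breaking bonds have come 43% of their way at the saddle point; the 47 steps of its class computed alike show a median of 48%, eight of ten between 43% and 51%: this step lies at the lower edge of that span, within a point of its end. Of these steps the half with a reaction energy of -5.9 kcal/mol or under has its saddle points at a median of 47%, the other half at 50%: in this class the bonds have come less far at the saddle points of the more downhill steps; this step is of the more downhill half. Three classes computed alike, in the order of their median reaction energies, each with that median and with the median of how far the bonds have come at its saddle points: a 1,5-electrocyclisation of a C-vinyl azomethine ylide, 104 steps: -41.0 kcal/mol, 31%; a 6 pi electrocyclic ring closure, 176 steps: -22.7 kcal/mol, 40%; this step's class, 47 steps: -5.9 kcal/mol, 48%. Eight of ten or more of the steps of this step's class keep within 5 points of its median; allow for as much on a next step of the class; less far the more downhill that next step is.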